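`CC(=O)O/[CH:2]=[CH:5]/[CH:6]=[CH2:9].C[C:4]#[C:3]C#N>>CC(=O)O[C@H:2]1[CH:5]=[CH:6][CH2:9][C:4](C)=[C:3]1C#N`

`c1csc(/[CH:2]=[CH:5]/[CH:6]=[CH2:9])c1.C[C:4]#[C:3]C#N>>C[C:4]1=[C:3](C#N)[C@H:2](c2cccs2)[CH:5]=[CH:6][CH2:9]1`

Each of the two reactions drawn here, read from left to right, is a Diels-Alder reaction with an alkyne as the dienophile.

The alkyne is the same in the acetoxy member and the 2-thienyl member: a methyl group on C4, a cyano group on C3, and the triple bond C4-C3 between them. The four diene carbons are also the same, C2, C5, C6 and C9, with double bonds C2-C5 and C6-C9, and C9 is a methylene end. Two bonds form in each reaction: C9-C4 and C2-C3. No bond breaks outright. C5-C2 and C9-C6 drop to single bonds, C6-C5 rises to a double bond, and C4-C3 drops to a double bond. The one group that is changed sits directly on C2, a diene end and one atom of the new C2-C3 bond. In the acetoxy member it is an acetoxy group, joined to C2 through an oxygen; in the 2-thienyl member it is a five-membered sulfur ring, joined to C2 through the ring carbon next to sulfur. Each product is a six-membered carbon ring with C6-C5 and C4-C3 as its double bonds, C9 as its ring methylene, and C2 as a stereocentre carrying the changed group.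

The barriers are given in electronic energy, all of them at B3LYP-D3(BJ)/def2-SVP; one set of geometries, from the gas phase, serves both media; the two barriers have the same kind of zero: the separated molecules; gaps of 1.0 kcal/mol or less are left uncalled. The acetoxy member's barrier stands at 12.0 kcal/mol and the 2-thienyl member's at 14.2 kcal/mol in the gas phase, a gap of 2.2 kcal/mol with the acetoxy member as the lower. In a conductor-like polarizable continuum model of acetonitrile, the acetoxy member has a barrier of 13.6 kcal/mol and the 2-thienyl member one of 14.0 kcal/mol, a gap of 0.4 kcal/mol: too close to call. Set against the gas phase, the conductor-like model of acetonitrile moves the acetoxy member's barrier by +1.6 kcal/mol and the 2-thienyl member's by -0.2 kcal/mol: the gap (the 2-thienyl member's barrier less the acetoxy member's) goes from +2.2 kcal/mol to +0.4 kcal/mol and so moves by 1.8 kcal/mol. With 89 pairs of 121 reactions of this class counted, a single barrier moves by a median of 0.9 kcal/mol, the gap of a pair by a median of 0.4 kcal/mol, signs left aside; eight of ten gaps stay within 0.9 kcal/mol; among the 55 pairs with a called gap in the gas phase the order is the same in the conductor-like model of acetonitrile for 51, the other way round for none and too close to call for 4; this pair is one of those counted. As for a further pair of this class, what the gap is in the gas phase serves as the estimate in the conductor-like model of acetonitrile, and eight of ten stay within 0.9 kcal/mol of that; the barriers themselves move at least twice as far: 0.9 kcal/mol in the median against 0.4 kcal/mol; how true the continuum model is lies outside these numbers. For this pair the gap's move is 1.8 kcal/mol: beyond the 0.9 kcal/mol that covers eight cases of ten; and the order that is called in the gas phase cannot be called in the conductor-like model of acetonitrile.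

How often such an estimate holds was counted on some computed cases of the class; for further cases it may hold less often.

With the geometries unchanged, a better level, ωB97M-V/def2-TZVP, gives gas-phase barriers of 19.0 kcal/mol for the acetoxy member and 22.7 kcal/mol for the 2-thienyl member. In acetonitrile, by the same solvent shifts as above, they become 20.6 kcal/mol for the acetoxy member and 22.5 kcal/mol for the 2-thienyl member, so there the acetoxy member has the lower barrier.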